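The reaction `C=[CH:3][C@@H:9](C)[C:6](=O)[NH:4]C>>C[CH:9]=[C:6]=O.C=[CH:3][NH:4]C` starts from a single molecule, an amide whose carbonyl carbon C6 stands between the nitrogen N4 and the stereocentre C9, with a vinyl group attached to C9 through its inner carbon C3. In this step a carbon-nitrogen bond forms, a carbon-carbon bond breaks, a carbon-nitrogen bond breaks and a carbon-carbon single bond becomes a double bond; the steps of its class, steps that start from one molecule, taken from two public data sets and computed anew, all share this pattern of bonds between the same elements. In the steps of one class the same bonds change and the same ones share an atom; the members have at most 10 non-hydrogen atoms. N4 bears one hydrogen and a methyl group, and C6 bears the carbonyl oxygen. C9 bears one hydrogen and a methyl group beside its bonds to C3 and C6. C3 bears one hydrogen and is joined by a double bond to a terminal methylene carbon. The chain of the reacting atoms runs C3, C9, C6, N4, and its two end atoms are the ones that become bonded. The two bonds that break are C9-C3 and N4-C6, which leaves the C9-C6 link as the only connection between the reacting carbon atoms of the acyl part. At the saddle point the reacting atoms C3, C9, C6 and N4 form a ring of four atoms. Two molecules result. In the ketene `C[CH:9]=[C:6]=O`, C9-C6 has risen to a double bond, and C6 now bears only C9 and the oxygen. In the enamine `C=[CH:3][NH:4]C`, the new N4-C3 bond places the vinyl group on the nitrogen. The two barriers told here count from the minimum at the reactant end of the path; in this class one molecule passes through the saddle point; all at B3LYP-D3(BJ)/def2-SVP, geometries and harmonic frequencies too, as an ideal gas at 298.15 K and 1 atm. A free energy of activation holds more than the electronic barrier: the changes in zero-point energy and thermal enthalpy, and the entropy change times minus the temperature. For this step the calculation gives 86.1 kcal/mol in electronic energy and 84.7 kcal/mol in free energy: its correction is -1.4 kcal/mol. Four in five of 387 counted steps of the class show a correction from -3.4 kcal/mol to -0.8 kcal/mol, median -1.9 kcal/mol; this step's correction lies inside that range. To estimate a further step of this class, take 1.9 kcal/mol off its electronic barrier and expect to be within 1.5 kcal/mol, as for at least four in five counted steps. Here: 86.1 kcal/mol less 1.9 kcal/mol leaves 84.2 kcal/mol, against 84.7 kcal/mol computed: 0.5 kcal/mol apart, inside the margin.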